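A: The organic partner is an aryl iodide, drawn here with the copper complex: `Cc1cc(C)nc(-n2nc(C(F)(F)F)cc2-c2cc[c:2]([I:1])cc2)n1.[Cu:6]<-1([N:4]2C(=[O:5])CCC2)<-[NH:3](CC[NH]1C)C>>[Cu:6]<-1(<-[NH](C)CC[NH:3]1C)([I:1])([c:2]1ccc(-c2cc(nn2-c2nc(cc(C)n2)C)C(F)(F)F)cc1)[N:4]1C(CCC1)=[O:5]`. A neural network potential named OrbMol v2 produced both geometries and energies.

B: Its benzene ring holds I1 on C2 and also carries a pyrazole ring, which bears a trifluoromethyl group and a dimethylpyrimidine ring. Where is this partner bound?

A: At the start the aryl halide lies beside the complex and is not bound to Cu6, so the barrier holds its whole approach. The two drawn molecules form one complex at the start.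

B: What sits on the metal?

A: In the starting complex Cu6 bears dimethylethylenediamine and a deprotonated pyrrolidinone. Arrows in the drawing mark ligands that give both electrons of the bond. H3 sits on one nitrogen of the diamine, and O5 is the carbonyl oxygen in the ring around N4. The end of the drawing keeps both ligands on Cu6.

B: And what happens to the aryl iodide?

A: What happens here is the cleavage of an aryl-halogen bond at a neutral copper complex, an oxidative addition. In the drawing Cu6-C2 and Cu6-I1 form while C2-I1 breaks.

B: How far do C2 and I1 part?

A: C2-I1 passes from 2.09 Å in the first minimum to 2.44 Å at the transition state and to 3.27 Å in the second minimum.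

B: What do the new bonds to the metal look like?

A: At the saddle point Cu6-C2 is 2.02 Å, in the second minimum 1.91 Å. At the transition state Cu6-I1 is 2.52 Å, in the second minimum 2.57 Å.

B: What are the angles at Cu6?

A: The angle C2-Cu6-I1 is 64° in the transition structure and 93° in the second minimum. The angle N4-Cu6-C2 moves from 91° in the transition structure to 80° in the second minimum.

B: Does the pyrrolidinone stay equally tight on the metal?

A: Cu6-N4 is 2.00 Å in the transition state and 1.90 Å in the second minimum.

B: Do H3 and O5 stay in contact along the way?

A: The contact H3···O5 is 2.0 Å in the first minimum, 1.8 Å at the transition state and 2.0 Å in the second minimum.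

B: Then the energies. What stands behind them?

A: OrbMol v2 was fitted to ωB97M-V/def2-TZVPD, and a small network trained at that level on similar steps corrected its electronic energies.

B: Which spin state was used?

A: All three points were computed with paired spins, as a singlet.

B: Which energy do we read, and from where?

A: The zero is the first minimum, with gas-phase electronic energy.

B: The step then has a 14.0 kcal/mol barrier.

A: The start is one located arrangement of the partners, in one conformer, which need not be the lowest.

B: And where does it finish?

A: The step ends 5.6 kcal/mol above its start.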